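The forecaster could see the drawn structures, the bonds marked as changing, and the method and medium to be used. It could not see a single energy, length or bond order. The starting material is `C=C(/N=N/C)C(C)N`, and with labels on the reacting atoms the step reads `C=[C:8](/[N:3]=[N:9]/C)[CH:1](N)[CH3:5]>>N[CH:1]=[CH2:5].C=[C:8]=[N:3][NH:9]C`. A hydrogen, H5, sits on the methyl carbon C5. Next to C5 is C1, which carries the amino group, and C1 is joined to C8, the carbon that bears both the methylene end and the azo group N3 and N9. In this step C5-H5 breaks, N9-H5 forms and C1-C8 breaks, so the molecule falls into two fragments, `[CH2:5]=[CH:1]N` and `C=[C:8]=[N:3][NH:9]C`. The reacting atoms H5, C5, C1, C8, N3 and N9 close a ring of six at the transition state.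

From these drawings the forecaster reasoned that the amino group on C1 should ease the parting of the two carbons. It thought the azo nitrogen would take up a hydrogen readily. Against that, the forecaster argued that a strong carbon-carbon bond and a carbon-hydrogen bond would both have to be given up to a good degree before the new double bonds could pay anything back. The forecaster judged the cumulated fragment to be costly to make, and it reasoned that this cost should move the transition state toward the product side. It therefore expected C1-C8 to be stretched beyond any bonding distance there, and it expected the hydrogen to be past the midpoint on its way to N9.

Geometry comes first. At the start, the optimised structure has C1-C8 at 1.52 Å at the reactant end of the path and C5-H5 at 1.10 Å. At the saddle point the carbon-carbon separation shows up as C1-C8 at 2.11 Å at the transition state. On this distance, the forecast of 2.12 Å for C1-C8 came out 0.01 Å too long, which counts as a hit. The travelling hydrogen is found with C5-H5 at 1.39 Å and N9-H5 at 1.26 Å. The forecast of 1.32 Å for N9-H5 came out 0.06 Å too long, which counts as a hit. For reference, the finished bond is N9-H5 at 1.02 Å at the product end of the path. The vibration that carries the molecule over the top has a single imaginary frequency of 1357i cm-1, and of the stretching of the three forming and breaking bonds in the imaginary mode, C5-H5 makes up 54%.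

How far each bond has come is a question of bond orders, and a convention is needed: bond orders are Wiberg bond orders in the IAO basis and charges are IAO charges, at B3LYP-D3(BJ)/def2-SVP. For the three bonds that form or break, N9-H5 has covered 56% of the way to its product bond order at the transition state, C5-H5 has covered 57% of the way to its product bond order and C1-C8 has covered 61% of the way to its product bond order. The calculation also assigns a synchronicity of 0.97 at the transition state. As to where on the path the saddle point lies, the blind forecast that the transition state would be late does not hold: the transition state is central.

That leaves the energy, and here too a convention: what follows is electronic energy at ωB97M-V/def2-TZVP on geometries from B3LYP-D3(BJ)/def2-SVP in the gas phase wherever nothing else is named, with each barrier counted from the minimum at the reactant end of the path. The two fragments come out with a 28.0 kcal/mol reaction energy in electronic energy between the minima at the two ends of the path at ωB97M-V/def2-TZVP//B3LYP-D3(BJ)/def2-SVP in the gas phase. For the climb itself, the geometry method alone gives a 49.9 kcal/mol barrier in electronic energy above the minimum at the reactant end of the path at B3LYP-D3(BJ)/def2-SVP in the gas phase. A second functional returns a 57.3 kcal/mol barrier in electronic energy above the minimum at the reactant end of the path at M06-2X/def2-TZVP//B3LYP-D3(BJ)/def2-SVP in the gas phase. The reference method yields a 59.4 kcal/mol barrier in electronic energy above the minimum at the reactant end of the path at ωB97M-V/def2-TZVP//B3LYP-D3(BJ)/def2-SVP in the gas phase. Set against this number, the blind forecast of 44.0 kcal/mol for the barrier in electronic energy above the minimum at the reactant end of the path at ωB97M-V/def2-TZVP//B3LYP-D3(BJ)/def2-SVP in the gas phase came out 15.4 kcal/mol too low.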